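Which bonds change in the step below, and how high is its barrier?

One molecule, `CC(C)(C)[C:6]#[N+:3][CH2-:5]`, carries a tert-butyl group on C6. C6 is triple-bonded to N3, which bears a formal positive charge, and N3 is joined to C5, a methylene end with a formal negative charge. The other molecule, `CO[C:7]#[CH:4]`, carries a methoxy group on C7, with the oxygen bonded directly to that carbon, and C7 is triple-bonded to C4, which bears one hydrogen. The reaction as drawn is `CC(C)(C)[C:6]#[N+:3][CH2-:5].CO[C:7]#[CH:4]>>CO[C:7]1=[CH:4][C:6](C(C)(C)C)=[N:3][CH2:5]1`. As drawn, from left to right, this step is a 1,3-dipolar cycloaddition of a nitrile ylide to an alkyne.

Two bonds form: C6-C4 joins the carbon bearing the tert-butyl group to the alkyne carbon bearing hydrogen, and C5-C7 joins the methylene end to the carbon bearing the methoxy group. C4-C7 is drawn as a double bond in the product `CO[C:7]1=[CH:4][C:6](C(C)(C)C)=[N:3][CH2:5]1`, and the link between C6 and N3 is drawn as a double bond there too. The product has a five-membered ring of four carbons and one nitrogen, running C5, N3, C6, C4, C7, and it carries no formal charges.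

Each barrier stands above the separated molecules; the level is B3LYP-D3(BJ)/def2-SVP throughout, and the kind of energy is electronic; a solvent model enters by single points alone, on the geometries optimised in the gas phase. For this step the calculation gives a barrier of 5.5 kcal/mol in the gas phase and of 7.3 kcal/mol in a conductor-like polarizable continuum model of acetonitrile; the shift with the change of medium is +1.8 kcal/mol. Taking the 305 counted steps of the class together, the median of the shifts is +1.8 kcal/mol, and +1.1 kcal/mol to +2.6 kcal/mol is the span of eight in ten; this step belongs to those counted and lies within that span. When a further step of the class is taken up, to get the barrier in the conductor-like model of acetonitrile, add 1.8 kcal/mol to the one in the gas phase, the margin being 0.8 kcal/mol (so far does the span reach from its median); what the margin covers is the shift's spread among the counted steps, not a model's error. For the step at hand, 5.5 kcal/mol plus 1.8 kcal/mol gives 7.3 kcal/mol, the very value computed in the conductor-like model of acetonitrile, to the tenth; without the 1.8 kcal/mol of the rule the gap is 1.8 kcal/mol.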